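The groups at the reacting atoms can be read from the drawing of the step, `C#C[C@@H:2]1[CH:9]=[CH:3][CH2:4]1>>C#C/[CH:2]=[CH:9]/[CH:3]=[CH2:4]`: an ethynyl group and a hydrogen on C2, one hydrogen each on C9 and C3, and two hydrogens on C4. As drawn, from left to right, this step is an electrocyclic ring opening of a cyclobutene. The reactant, `C#C[C@@H:2]1[CH:9]=[CH:3][CH2:4]1`, is a four-membered ring of carbon atoms, running C2, C9, C3, C4 and back to C2. C9 and C3 are the two alkene carbons, joined by the ring's double bond. C2 and C4 are the two saturated ring carbons, and the bond that joins them, C2-C4, lies opposite that double bond in the ring. C2 is the one stereocentre of the molecule, while C4 is an unsubstituted methylene carbon. The ethynyl group is attached to C2 by a single bond, and its triple bond lies outside the ring. None of its atoms carries a label, and none of its bonds stands among those that change. In this step C2-C4 breaks, and the ring opens. C2-C9 rises to a double bond, C3-C4 rises to a double bond, and C9-C3 drops to a single bond. What is new in the product, `C#C/[CH:2]=[CH:9]/[CH:3]=[CH2:4]`, is the open chain, in which the triple bond and two double bonds alternate with single bonds. C2 now bears the ethynyl group and one hydrogen on a double bond drawn trans, with the ethynyl group across from C3. C4 is now a terminal methylene carbon, and the stereocentre at C2 is gone. Both barriers are electronic energies in the gas phase, counted from the reactant at its lowest located minimum, on geometries from B3LYP-D3(BJ)/def2-SVP. This step's barrier reads 32.0 kcal/mol at M06-2X/def2-TZVP and 32.7 kcal/mol at ωB97M-V/def2-TZVP, a move by +0.7 kcal/mol. Eight of ten of the 208 steps of its class computed alike show a move between 0.0 kcal/mol and +0.9 kcal/mol, with a median of +0.3 kcal/mol: this step lies inside that span. A small median move, +0.3 kcal/mol: on a next step of this class computed alike allow for 0.6 kcal/mol around the barrier at M06-2X/def2-TZVP with the median added: so near the sum came to the barrier at ωB97M-V/def2-TZVP in eight of ten or more of these steps. On this step itself 32.0 kcal/mol with the median added gives 32.3 kcal/mol, 0.4 kcal/mol from the 32.7 kcal/mol at ωB97M-V/def2-TZVP: within that allowance.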